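The bonds that change in `C[C:4]1(C)[C:8](=O)[O:3][C@@H:5]1c1ccccc1Cl>>C[C:4](C)=[CH:5]c1ccccc1Cl.O=[C:8]=[O:3]` are four: C4-C8 breaks, C5-O3 breaks, C4-C5 rises to a double bond and O3-C8 rises to a double bond. As drawn, from left to right, this step is a loss of carbon dioxide from a beta-lactone ([2+2] cycloreversion to an alkene).

The reactant `C[C:4]1(C)[C:8](=O)[O:3][C@@H:5]1c1ccccc1Cl` is built on a four-membered ring of C4, C8, O3 and C5, that is, three carbons and one oxygen. C8 is the carbonyl carbon: it carries a doubly bonded oxygen outside the ring and is singly bonded to the ring oxygen O3 and to C4. C4 is a quaternary carbon, with two methyl groups beside its ring bonds to C8 and C5. C5 is the ring carbon bonded to O3, and it bears one hydrogen and a benzene ring that has a chlorine on the carbon next to the point of attachment. C5 is the one stereocentre of the molecule, and it is drawn with a defined configuration. Every bond that changes lies in the ring. Of the four ring bonds, the two that break, C4-C8 and C5-O3, share no atom, and the other two, C4-C5 and O3-C8, also share no atom. The methyl groups, the hydrogen on C5 and the chlorophenyl group keep their bonds as drawn.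

The products are `C[C:4](C)=[CH:5]c1ccccc1Cl`, whose new double bond C4-C5 joins a carbon bearing the two methyl groups to a carbon bearing the hydrogen and the chlorophenyl group, and `O=[C:8]=[O:3]`, in which C8 bears O3 and the former carbonyl oxygen, each by a double bond. C5 is no longer a stereocentre.

B3LYP-D3(BJ)/def2-SVP, gas phase, for energies, geometries and harmonic frequencies alike; in this class one molecule passes through the saddle point, and both barriers count from the reactant at its lowest located minimum. Vibrations keep half a quantum each even at absolute zero: the zero-point energy; its change on the way to the saddle point goes into the barrier. The barrier goes from 40.3 kcal/mol in electronic energy to 37.5 kcal/mol with zero-point energy: by -2.8 kcal/mol. Four in five of 170 counted reactions of the class show a correction from -2.8 kcal/mol to -2.0 kcal/mol, median -2.4 kcal/mol. What to try on a further reaction of the class: take off 2.4 kcal/mol, allow a margin of 0.4 kcal/mol; at least four cases in five stayed inside that. Here: 40.3 kcal/mol less 2.4 kcal/mol leaves 37.9 kcal/mol, against 37.5 kcal/mol computed: 0.4 kcal/mol apart, inside the margin.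

How often such an estimate holds was counted on some computed cases of the class; for further cases it may hold less often.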